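A five-membered imidazole ring shares a carbon-nitrogen edge with a six-membered pyrimidine ring. A carbon of the imidazole ring carries a benzene ring with fluorine opposite the link, and a carbon of the pyrimidine ring is bonded to one nitrogen of a seven-membered ring that holds two nitrogens: `[CH2:7]1CN(CC[CH2:1][N:3]1[C:2](=[O:4])[O:6][CH3:5])c1nc2nc(-c3ccc(F)cc3)cn2cc1`. OrbMol v2 (a neural network potential) supplied both energies and geometries. In the seven-membered ring, a chain of three carbons joins the two nitrogens on one side and ends at C1 on N3, while a chain of two carbons joins them on the other side and ends at C7 on N3. N3 also carries C2, the carbonyl carbon, which holds O4 by a double bond and O6 by a single bond, and O6 bears the methyl carbon C5. The step is a rotation around the bond from carbon to nitrogen in a carbamate. The turning bond is C2-N3, with C1 and C7 on its nitrogen end and O4 and O6 on its carbon end.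

The drawing leaves the course of this turn open. Which ring carbon faces O4 before and after the turn? Which way do C1 and C7 pass O4? Does the C2-N3 bond stretch, and does N3 pucker on the way? Does C2-O4 respond, and does the methoxy group stay in place? How much energy does the turn take?

At the start C7 stands on the side of O4, and at the end C1 does. At the start the torsion angle O4-C2-N3-C1 is about -165°, at the saddle point 61°, at the end about 10°. The torsion angle O4-C2-N3-C7 is about -10° at the start, -64° at the transition state and about 170° at the end. At the saddle point both groups on N3 lean toward O4, one on each face of the carbonyl plane. C2-N3 goes from 1.36 Å at the start to 1.42 Å in the transition structure and to 1.36 Å at the end. The sum of the three bond angles at N3 moves from 355° through about 335° at the transition state to 356°. C2-O4 comes to 1.20 Å at the saddle point, against 1.22 Å at the start and 1.21 Å at the end. The twist about O6-C2 (zero when flat) is about 0° at all three points. The potential approximates ωB97M-V/def2-TZVPD. The energies answer the last question. Numbers mean gas-phase electronic energy, measured from the first minimum. The profile gives a climb of 18.2 kcal/mol to the saddle point. The barrier rests on one starting conformer. The end lies 1.6 kcal/mol above the start, leaving 16.6 kcal/mol for the reverse step. Just one of the two ways over the top was computed.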